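Student: When somebody quotes "the barrier" for this cycloaddition, which number is meant?

Tutor: Start with the structures, `C[Si](C)(C)[N:8]=[N+:9]=[N-:7]` and `[CH:2]#[C:1]SC`. In the azide, N8 carries the trimethylsilyl group, N9 sits in the middle and N7 is the free end. In the alkyne, C1 bears the methylthio group and C2 bears only a hydrogen. N8-C2 forms and N7-C1 forms, and the reacting atoms make a ring of five atoms at the saddle point. The product is `CS[c:1]1[cH:2][n:8]([Si](C)(C)C)[n:9][n:7]1`, with the silyl group still on N8, next to the ring carbon C2 and its hydrogen.

Now to what one would expect from the drawing alone. The forecaster reasoned that the azide has to bend and the alkyne has to leave linearity on the way up. It thought that neither substituent does much to help, so the climb should be that of an ordinary uncatalysed addition of this type, perhaps eased slightly by the polarised triple bond. For the reaction energy, the forecaster argued that two new sigma bonds replace two pi bonds and that a stabilised ring is made, so a large release of energy was expected.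

Before any value, the convention: what follows is electronic energy at ωB97M-V/def2-TZVP on geometries from B3LYP-D3(BJ)/def2-SVP in the gas phase wherever nothing else is named, with each barrier counted from the separated molecules. In that convention the saddle point stands as a 20.6 kcal/mol barrier in electronic energy above the separated molecules at ωB97M-V/def2-TZVP//B3LYP-D3(BJ)/def2-SVP in the gas phase. On the height, the blind forecast of 23.0 kcal/mol for the barrier in electronic energy above the separated molecules at ωB97M-V/def2-TZVP//B3LYP-D3(BJ)/def2-SVP in the gas phase came out 2.4 kcal/mol too high. The blind forecast of -60.0 kcal/mol for the reaction energy in electronic energy between the separate, relaxed molecules of the two sides at ωB97M-V/def2-TZVP//B3LYP-D3(BJ)/def2-SVP in the gas phase came out 6.9 kcal/mol too high.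

From here the same saddle point is quoted in other kinds of energy. For the vibrational ground level, going from electronic energy to electronic energy with zero-point energy at B3LYP-D3(BJ)/def2-SVP in the gas phase moves the barrier, counted from the separated molecules, by 0.6 kcal/mol, which counts as about the same. One step on, going from electronic energy to enthalpy at B3LYP-D3(BJ)/def2-SVP in the gas phase moves the barrier, counted from the separated molecules, by 0.2 kcal/mol, which counts as about the same.

The free energy of activation is the difference in free energy between the saddle point and the starting molecules, and it is the quantity that enters a rate expression.

For this step, going from electronic energy to free energy (harmonic, 1 atm) at B3LYP-D3(BJ)/def2-SVP in the gas phase raises the barrier, counted from the separated molecules, by 12.6 kcal/mol. With the other treatment of the soft vibrations, going from electronic energy to free energy (low modes after Grimme, 1 atm) at B3LYP-D3(BJ)/def2-SVP in the gas phase raises the barrier, counted from the separated molecules, by 13.6 kcal/mol. What remains is the standard state, and there the calculation arrives at a 31.2 kcal/mol barrier in free energy (harmonic, 1 M) above the separated molecules at ωB97M-V/def2-TZVP//B3LYP-D3(BJ)/def2-SVP in the gas phase.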